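Notes to self on one step, worked from the drawing. The drawing comes first: `CCC[C:9]([CH:8]=[CH2:6])=[CH2:5].CO/[CH:1]=[CH:7]/C#N>>CCC[C:9]1=[CH:8][CH2:6][C@@H:1](OC)[C@H:7](C#N)[CH2:5]1`. In the open-chain molecule, C9 carries the propyl chain and is bonded to C8 and C5. C8 carries only a hydrogen and links C9 to C6, and C5 and C6 are the bare methylene ends. In the other molecule each alkene carbon carries one group: C1 has the methoxy group and C7 has the cyano group, drawn trans across C1-C7. Two bonds form, C6-C1 and C5-C7. C8-C9 rises to a double bond, while C6-C8, C9-C5 and C1-C7 each drop to a single bond. The product is a ring of six carbons, with the propyl chain on C9 and the methoxy and cyano groups on neighbouring ring carbons. The step drawn here, read from left to right, is a Diels-Alder reaction. The saddle point is the exo one, with the cyano group as the reference group.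

From the structures one would expect a normal-demand pairing. The forecaster reasoned that the alkyl group would raise the frontier orbital of the diene and the cyano group would lower that of the alkene. The forecaster thought that the methoxy group would push electron density back and partly offset the cyano group. The forecaster concluded that the step would still be accessible. The forecaster expected a strongly negative reaction energy because two pi bonds would be traded for two sigma bonds.

So how high is the climb? For the numbers, energies are given in electronic energy at ωB97M-V/def2-TZVP//B3LYP-D3(BJ)/def2-SVP in the gas phase and a barrier is counted from the separated molecules, unless something else is named. The calculation gives a barrier of 25.8 kcal/mol at ωB97M-V/def2-TZVP//B3LYP-D3(BJ)/def2-SVP in the gas phase, in electronic energy, above the separated molecules. The blind forecast of 22.0 kcal/mol for the barrier in electronic energy above the separated molecules at ωB97M-V/def2-TZVP//B3LYP-D3(BJ)/def2-SVP in the gas phase was 3.8 kcal/mol too low.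

A second starting point is the complex that the two molecules form. That zero gives a barrier of 27.6 kcal/mol at ωB97M-V/def2-TZVP//B3LYP-D3(BJ)/def2-SVP in the gas phase, in electronic energy, above the complex of the two partners. Counted from the complex of the two partners the barrier in electronic energy at B3LYP-D3(BJ)/def2-SVP in the gas phase is 2.8 kcal/mol higher than counted from the separated molecules. The depth of the complex is no sharp number here: in a double-zeta basis close partners borrow each other's basis functions, and that lowers both the complex and the transition state by a few kcal/mol against the separated molecules.

Now hold the geometries fixed and change the method. With the saddle point and the minima on both sides kept as optimised at B3LYP-D3(BJ)/def2-SVP, the barrier in electronic energy above the separated molecules in the gas phase comes to 19.8 kcal/mol at B3LYP-D3(BJ)/def2-SVP, 23.1 kcal/mol at B3LYP-D3(BJ)/def2-TZVP, 23.5 kcal/mol at ωB97X-D/def2-SVP, 26.7 kcal/mol at ωB97X-D/def2-TZVP and 25.8 kcal/mol at ωB97M-V/def2-TZVP. Next come the shifts, each taken from the geometry's own method. With the basis set alone changed, in electronic energy in the gas phase, the change from B3LYP-D3(BJ)/def2-SVP to B3LYP-D3(BJ)/def2-TZVP//B3LYP-D3(BJ)/def2-SVP raises the barrier, counted from the separated molecules, by 3.3 kcal/mol. With the functional alone changed, in electronic energy in the gas phase, the change from B3LYP-D3(BJ)/def2-SVP to ωB97X-D/def2-SVP//B3LYP-D3(BJ)/def2-SVP raises the barrier, counted from the separated molecules, by 3.7 kcal/mol. With both changed, in electronic energy in the gas phase, the change from B3LYP-D3(BJ)/def2-SVP to ωB97X-D/def2-TZVP//B3LYP-D3(BJ)/def2-SVP raises the barrier, counted from the separated molecules, by 6.9 kcal/mol.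

Last question: where does the step lead? The step has a -42.1 kcal/mol reaction energy at ωB97M-V/def2-TZVP//B3LYP-D3(BJ)/def2-SVP in the gas phase, in electronic energy, between the separate, relaxed molecules of the two sides. The blind forecast of -36.0 kcal/mol for the reaction energy in electronic energy between the separate, relaxed molecules of the two sides at ωB97M-V/def2-TZVP//B3LYP-D3(BJ)/def2-SVP in the gas phase was 6.1 kcal/mol too high. The path has a -34.5 kcal/mol reaction energy at ωB97M-V/def2-TZVP//B3LYP-D3(BJ)/def2-SVP in the gas phase, in electronic energy, between the minima at the two ends of the path. The same path has a -30.5 kcal/mol reaction energy at B3LYP-D3(BJ)/def2-SVP in the gas phase, in electronic energy, between the minima at the two ends of the path.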